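The ring of atoms in which the bonds change can be read from the reaction as drawn: `C[C:2]1=[CH:7][CH:8]=[CH:9]C1.FC(F)[CH:1]=[O:4]>>C[C@:2]12C[C@H:9]([CH:8]=[CH:7]1)[C@H:1](C(F)F)[O:4]2`. The step drawn here, read from left to right, is a hetero-Diels-Alder reaction of a diene with a heterodienophile. In the five-membered ring of the hydrocarbon on the left, C2, which carries the methyl group, is double-bonded to C7, and C8 is double-bonded to C9; C7 and C8 are the inner carbons of the diene. The aldehyde brings C1 and O4, with the difluoromethyl group on C1. Two bonds form, C9-C1 and C2-O4. C1-O4 drops to a single bond, as do C7-C2 and C9-C8, and C8-C7 rises to a double bond. At the saddle point the reacting atoms form a ring of six atoms, C2, C7, C8, C9, C1 and O4, and its shape is endo, with the difluoromethyl group as the reference group.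

That saddle point and the minima on both sides were optimised at B3LYP-D3(BJ)/def2-SVP in the gas phase; every other level discussed here is a single point on those geometries. What is open can be put as questions. How high is the barrier at the level of the geometry? What does the reaction energy come to there? And how far do the two numbers differ at other levels?

The setting, unless another is named: electronic energy, B3LYP-D3(BJ)/def2-SVP, the gas phase, with a barrier measured from the separated molecules. The calculation gives a 5.5 kcal/mol barrier above the separated molecules, in electronic energy at B3LYP-D3(BJ)/def2-SVP in the gas phase. For the two sides of the step it has a reaction energy that comes to -18.7 kcal/mol between the separate, relaxed molecules of the two sides, in electronic energy at B3LYP-D3(BJ)/def2-SVP in the gas phase.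

The first single point keeps the basis set and leaves out the dispersion term. It yields a 12.7 kcal/mol barrier above the separated molecules, in electronic energy at B3LYP/def2-SVP//B3LYP-D3(BJ)/def2-SVP in the gas phase. Beside this stands a reaction energy that comes to -11.7 kcal/mol between the separate, relaxed molecules of the two sides, in electronic energy at B3LYP/def2-SVP//B3LYP-D3(BJ)/def2-SVP in the gas phase. At B3LYP-D3(BJ)/def2-SVP, in electronic energy, the D3(BJ) dispersion term lowers the barrier, counted from the separated molecules, by 7.2 kcal/mol.

The dispersion term then stays in, and the basis set is what changes. The first of two other basis sets brings a 4.7 kcal/mol barrier above the separated molecules, in electronic energy at B3LYP-D3(BJ)/6-31G(d)//B3LYP-D3(BJ)/def2-SVP in the gas phase. The same single point has a reaction energy that comes to -19.2 kcal/mol between the separate, relaxed molecules of the two sides, in electronic energy at B3LYP-D3(BJ)/6-31G(d)//B3LYP-D3(BJ)/def2-SVP in the gas phase. Going from B3LYP-D3(BJ)/def2-SVP to B3LYP-D3(BJ)/6-31G(d)//B3LYP-D3(BJ)/def2-SVP, in electronic energy in the gas phase, moves the barrier, counted from the separated molecules, by 0.8 kcal/mol: the two values count as about the same. The second of them brings a 9.6 kcal/mol barrier above the separated molecules, in electronic energy at B3LYP-D3(BJ)/def2-TZVP//B3LYP-D3(BJ)/def2-SVP in the gas phase. With it comes a reaction energy that comes to -11.9 kcal/mol between the separate, relaxed molecules of the two sides, in electronic energy at B3LYP-D3(BJ)/def2-TZVP//B3LYP-D3(BJ)/def2-SVP in the gas phase. Going from B3LYP-D3(BJ)/def2-SVP to B3LYP-D3(BJ)/def2-TZVP//B3LYP-D3(BJ)/def2-SVP, in electronic energy in the gas phase, raises the barrier, counted from the separated molecules, by 4.1 kcal/mol.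

Two further levels replace the functional as well as the basis set. The first of these brings a 9.4 kcal/mol barrier above the separated molecules, in electronic energy at ωB97M-V/def2-TZVP//B3LYP-D3(BJ)/def2-SVP in the gas phase. Its counterpart for the two sides is a reaction energy that comes to -21.2 kcal/mol between the separate, relaxed molecules of the two sides, in electronic energy at ωB97M-V/def2-TZVP//B3LYP-D3(BJ)/def2-SVP in the gas phase. Going from B3LYP-D3(BJ)/def2-SVP to ωB97M-V/def2-TZVP//B3LYP-D3(BJ)/def2-SVP, in electronic energy in the gas phase, raises the barrier, counted from the separated molecules, by 3.9 kcal/mol. The second brings a 9.8 kcal/mol barrier above the separated molecules, in electronic energy at ωB97X-D/6-311+G(d,p)//B3LYP-D3(BJ)/def2-SVP in the gas phase. Beside it stands a reaction energy that comes to -19.2 kcal/mol between the separate, relaxed molecules of the two sides, in electronic energy at ωB97X-D/6-311+G(d,p)//B3LYP-D3(BJ)/def2-SVP in the gas phase. Going from B3LYP-D3(BJ)/def2-SVP to ωB97X-D/6-311+G(d,p)//B3LYP-D3(BJ)/def2-SVP, in electronic energy in the gas phase, raises the barrier, counted from the separated molecules, by 4.3 kcal/mol.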